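I start with the rings. A benzene ring is fused to a five-membered ring holding a pair of bonded nitrogens, and one of those nitrogens carries a fluorobenzyl group. A single bond joins the benzene ring to a second five-membered ring, where an oxygen is bonded to a nitrogen.

`[c:10]1([CH3:1])no[c:4]([CH3:7])[c:3]1-[c:6]1[cH:9]c2c(c[c:5]1[O:8]C)cnn2Cc1ccc(cc1)F`

I see the moving part at once: it is C6-C3. What happens here is a rotation around the bond between two aromatic rings, by way of the flat form. Of the four atoms beside the axis, C5 bears a methoxy group, C9 bears a hydrogen, C10 bears a methyl group and C4 bears a methyl group. In the flat form C5 lines up with C4, and C9 with C10. Energies and coordinates were computed with a neural network potential named OrbMol v2.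

The forecaster saw a group on all but one of the flanking positions and reasoned that this crowding would hold the rings far from coplanar at the start. It stopped short of a full right angle, because the five-membered ring splayed its methyls outward and some weak conjugation remained. In the flat form it pictured the methoxy oxygen O8 pressing on one methyl and H9 on the other, with the methoxy methyl pointing away from the bond, a smaller contact than methyl against methyl. It let the methyls rotate, turning H7 and H1 away from the contacts. It judged that the transition region would not be truly flat: the bond angles would open, the exocyclic bonds would bend apart and the central bond would stretch a little. The wide exterior angles of the five-membered ring gave further relief, which put the barrier well below that of a comparable biaryl of six-membered rings, and it weighed both contacts against that relief to reach its figure.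

Now I turn to the calculation. Values are gas-phase electronic energy, measured from the starting minimum, save where noted. I find a climb of 9.0 kcal/mol in electronic energy to the saddle point and a barrier of 11.1 kcal/mol in free energy at 298 K, low modes after Grimme. The path was traced from a single initial conformer. The guess of 13.0 kcal/mol for the barrier in electronic energy lay 4.0 kcal/mol too high. I note a return barrier of 7.7 kcal/mol in electronic energy. The step ends 1.3 kcal/mol above its start in electronic energy, and in free energy at 298 K, the end minus the start is 0.5 kcal/mol. The twist about C6-C3 is about 50° before the turn, 1° at the transition state and about 55° after the turn. The forecast of 70° for the twist at the start was about 20° too wide. I check the contacts next. Where C5 passes C4, O8···H7 closes to 2.40 Å at the transition state, and at the transition state, where C9 meets C10, H9···H1 is down to 2.00 Å. The potential imitates ωB97M-V/def2-TZVPD. I look at the geometry last. At the saddle point the angle C6-C3-C10 comes to 125°; it is 126° before the turn and 128° after the turn. C6-C3 moves from 1.47 Å before the turn to 1.49 Å in the transition state and to 1.47 Å after the turn. A second flat form, C5 beside C10, was left out.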